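One group separates the two reactants: `O=[C:3]1[O:8][CH2:9][CH:7]=[CH:1][C@@H:5]1Cc1ccccc1` bears a benzyl group on C5, and `O=[C:3]1[O:8][CH2:9][CH:7]=[CH:1][C@H:5]1C(F)(F)F` bears a trifluoromethyl group on the same atom. The rest of the two rings is the same. Is C5 a spectator? The drawn reaction settles that: `O=[C:3]1[O:8][CH2:9][CH:7]=[CH:1][C@@H:5]1Cc1ccccc1>>O=[C:3]=[O:8].c1ccc(C/[CH:5]=[CH:1]/[CH:7]=[CH2:9])cc1`. C5-C3 breaks and C9-O8 breaks, carbon dioxide leaves, and the four carbons C5, C1, C7 and C9 remain as a diene with the group at its end. C5-C1 rises to a double bond, C7-C9 rises to a double bond, C3-O8 rises to a double bond, and C1-C7 drops to a single bond. The group stands directly on an atom that loses a bond.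

Several things have to be known before anything can be said of this change. What does it do to the barrier? Does it alter the balance between the two breaking bonds at the transition state? What charge does C5 carry there? And where does each reaction end?

Any energy needs its convention: the level is ωB97M-V/def2-TZVP//B3LYP-D3(BJ)/def2-SVP in the gas phase and the energies are given in electronic energy, unless something else is named; a barrier is counted from the reactant at its lowest located minimum. In the calculation, going from the benzyl member to the trifluoromethyl member raises the barrier in electronic energy above the reactant at its lowest located minimum at ωB97M-V/def2-TZVP//B3LYP-D3(BJ)/def2-SVP in the gas phase by 1.6 kcal/mol, from 44.4 kcal/mol to 46.0 kcal/mol.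

That number leaves the saddle points themselves still to be inspected. For that inspection, the charges are IAO charges and the bond orders are of Wiberg's kind, in the IAO basis, at B3LYP-D3(BJ)/def2-SVP. Where does each saddle point sit on its path? The transition state is central in both members.

The group sits at one end of C5-C3, and this is the bond to question. How does it stand against C9-O8? At the transition state of the benzyl member, C9-O8 is further along than C5-C3, and at the transition state of the trifluoromethyl member, C5-C3 is less advanced than C9-O8.

What of the share of change made by the two breaking bonds, the evenness of their progress, and the charges on the other reacting atoms? The two members are about the same in the mean share of their change in bond order that the two breaking bonds have made, the charge on C9, the charge on O8, the charge on C3 and the synchronicity, all at the transition state.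

The atom that bears the group still needs its own answer. What charge sits on it? The charge on C5 at the transition state of the trifluoromethyl member, -0.24 e, is more negative than that at the transition state of the benzyl member, -0.16 e.

Now the end of the step, with carbon dioxide and the diene apart. The reaction energy in electronic energy between the separate, relaxed molecules of the two sides at ωB97M-V/def2-TZVP//B3LYP-D3(BJ)/def2-SVP in the gas phase for the benzyl member, -0.1 kcal/mol, is higher than that for the trifluoromethyl member, -1.6 kcal/mol.

One check remains: how far does the difference in barrier hang on the method used? The barrier in electronic energy above the reactant at its lowest located minimum at B3LYP-D3(BJ)/def2-SVP in the gas phase for the benzyl member, 39.0 kcal/mol, is lower than that for the trifluoromethyl member, 40.8 kcal/mol.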